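What sits at the reacting atoms of this step, and which bonds are new once it is done?

Start with the drawing: `[F:1][C:6][F:9].CCOC(=O)C(C)(C)[C:8]#[CH:4]>>CCOC(=O)C(C)(C)[C:8]1=[CH:4][C@@:6]1([F:1])[F:9]`. The step drawn here, read from left to right, is an addition of a singlet carbene to an alkyne (a cyclopropene forms).

Take the left side. The carbene is a single carbon, C6, bearing two fluorines, F1 and F9, and no hydrogen. The alkyne is an ethyl ester whose triple bond stands at the end of the chain, between C4 and C8. C4 is the terminal carbon and carries one hydrogen. C8 has no hydrogen; its remaining neighbour is a carbon with two methyl groups and the ethyl ester group on it. On the right side stands one molecule, `CCOC(=O)C(C)(C)[C:8]1=[CH:4][C:6]1([F:1])[F:9]`, a ring of three carbons with that substituted carbon attached as a side chain. C6-C4 is a new bond, and C6-C8 is a new bond, each running from the carbene carbon to an alkyne carbon. C4-C8 is drawn triple in the alkyne and double in the ring. That double bond carries the hydrogen at C4 and the side chain at C8, while C6 is the ring carbon with the two fluorines. The drawing shows no bond gone.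

The comparison is of electronic energies in the gas phase; by reaction energy is meant the difference between the separate, relaxed molecules of the two sides; both levels are run on one set of geometries, from B3LYP-D3(BJ)/def2-SVP. At B3LYP-D3(BJ)/def2-SVP this step's reaction energy is -59.4 kcal/mol; at B3LYP-D3(BJ)/def2-TZVP it is -50.8 kcal/mol: a shift of +8.6 kcal/mol. In this class, with 239 steps counted, the same change of level shifts the reaction energy by +8.1 kcal/mol in the median, by +6.8 kcal/mol to +9.2 kcal/mol in eight of ten; this step is among those counted and lies inside that span. As to a further step of the class, add 8.1 kcal/mol to its reaction energy at B3LYP-D3(BJ)/def2-SVP to estimate the one at B3LYP-D3(BJ)/def2-TZVP, allowing 1.3 kcal/mol, that span's farthest reach from its median; what the margin covers is the shift's spread among the counted steps, not the error of either level. This step by the rule: -59.4 kcal/mol plus 8.1 kcal/mol comes to -51.3 kcal/mol, against -50.8 kcal/mol at B3LYP-D3(BJ)/def2-TZVP; the difference, 0.5 kcal/mol, is inside the margin.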